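A first thought on seeing `Fc1c(F)c(F)c([B:3](c2c(F)c(F)c(F)c(F)c2F)[CH2:9][C:2]#[N:7])c(F)c1F>>Fc1c(F)c(F)c([B:3](c2c(F)c(F)c(F)c(F)c2F)[N:7]=[C:2]=[CH2:9])c(F)c1F` goes to boron. On the left B3 stands on C9, and on the right it stands on N7. The step drawn here, read from left to right, is a 1,3 shift of boron from carbon to nitrogen in alpha-boryl nitriles. The two pentafluorophenyl groups stay on B3 on both sides of the drawing. B3-C9 breaks and B3-N7 forms. C9-C2 rises to a double bond in the drawing, and the triple bond C2-N7 is drawn double on the right.

What would somebody holding only these structures say about the path? The forecaster pictured boron bridging the two ends in a ring of B3, C9, C2 and N7 at the transition state. The forecaster reasoned that the two pentafluorophenyl groups would leave boron very eager to accept density from the nitrile. It argued that this eagerness should lower the barrier. Against that, the forecaster expected a cost in bending the linear nitrile toward boron, and it thought the ring would be tight. The forecaster concluded that the barrier would come from balancing these two effects. And the bonds at the saddle point? The forecaster expected the tight ring to force both partial bonds to develop at once. It guessed that B3-C9 would be stretched and that B3-N7 would already be short. It concluded that the transition state would be central.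

What has to be established now, step by step, is whether each of these claims stands up to a number. Is there one saddle point to ask about? The path has a single stage. The saddle point on it carries a single imaginary frequency of 218i cm-1. The motion in that mode divides as well: B3-C9 makes up 83% of the stretching of the two forming and breaking bonds in the imaginary mode, and B3-N7 makes up 17% of the stretching of the two forming and breaking bonds in the imaginary mode.

How high is that saddle point? The terms have to be fixed: unless something else is named, barriers are counted from the minimum at the reactant end of the path and given in electronic energy, in the gas phase, at B3LYP-D3(BJ)/def2-SVP. The calculation gives a 25.7 kcal/mol barrier above the minimum at the reactant end of the path, in electronic energy at B3LYP-D3(BJ)/def2-SVP in the gas phase. The blind forecast of 24.0 kcal/mol for the barrier in electronic energy above the minimum at the reactant end of the path at B3LYP-D3(BJ)/def2-SVP in the gas phase lies 1.7 kcal/mol under the calculated value and counts as a hit. And how do the two ends of the path compare? The energy balance of the step is a -8.8 kcal/mol reaction energy between the minima at the two ends of the path, in electronic energy at B3LYP-D3(BJ)/def2-SVP in the gas phase.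

Next comes the geometry, and a stretch needs a starting value. The calculation holds B3-C9 at 1.60 Å at the reactant end of the path. The optimised structure has B3-C9 at 2.08 Å at the transition state, and the forecast of 2.05 Å for B3-C9 is 0.03 Å shorter than the calculated value and counts as a hit. Where must the bond to nitrogen arrive? The calculation has B3-N7 at 1.39 Å at the product end of the path. The saddle point holds B3-N7 at 1.66 Å at the transition state. The forecast of 1.85 Å for B3-N7 is 0.19 Å longer than the calculated value.

Lengths are one measure, and one definition is needed for the other: by bond order is meant the Wiberg bond order in the IAO basis, by charge the IAO charge. What do the four bonds of the ring look like in those terms? The saddle point shows B3-C9 with a bond order of 0.45 at the transition state and B3-N7 with a bond order of 0.66. Along the chain of carbon and nitrogen stand C9-C2 with a bond order of 1.39 and C2-N7 with a bond order of 2.16. How far have the two bonds at boron come? B3-C9 stands at 62% of its change in bond order, and B3-N7 stands at 50% of its change in bond order. The two forming and breaking bonds have made 56% of their change in bond order on average, and the step has a synchronicity of 0.89 at the transition state. The blind forecast that the transition state would be central holds: the transition state is central.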